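Notes for later. Start at the reactant end of the path, where every bond still stands as drawn on the left: `[CH2:7]=[NH+:6][CH2-:1].C[C:8]#[C:2]c1ncco1>>C[C:8]1=[C:2](c2ncco2)[CH2:1][NH:6][CH2:7]1`.

The step drawn here, read from left to right, is a 1,3-dipolar cycloaddition of an azomethine ylide to an alkyne.

Take the partners one at a time. One is `[CH2:7]=[NH+:6][CH2-:1]`, a chain of three atoms: C7, N6 and C1. C7 is a methylene carbon double-bonded to N6, N6 bears a hydrogen and the formal plus charge, and C1 is a methylene end with the formal minus charge, singly bonded to N6. The other is `C[C:8]#[C:2]c1ncco1`: C8 and C2 share the triple bond, C8 carries a methyl group and C2 carries the oxazole ring.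

The labels say what has to change. Two bonds form, C7-C8 and C1-C2, so each end of the three-atom chain is bonded to one alkyne carbon on the right. The drawn product is `C[C:8]1=[C:2](c2ncco2)[CH2:1][NH:6][CH2:7]1`, with a new ring of five atoms that holds N6 and carries no formal charge. C7-N6 drops to a single bond. In the drawing C8-C2 goes from triple to double, and that double bond keeps the methyl group on C8 and the oxazole ring on C2. The methyl group and the oxazole ring take no part in the drawn changes: every bond inside them looks the same on both sides.

Conventions for these notes: the setting, unless another is named: electronic energy, B3LYP-D3(BJ)/def2-SVP, the gas phase, with a barrier measured from the complex of the two partners. Bond orders are Wiberg bond orders in the IAO basis.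

How high is the barrier? The calculation gives a 9.9 kcal/mol barrier above the complex of the two partners, in electronic energy at B3LYP-D3(BJ)/def2-SVP in the gas phase, and beside it stands a 9.0 kcal/mol barrier above the complex of the two partners, in electronic energy at ωB97M-V/def2-TZVP//B3LYP-D3(BJ)/def2-SVP in the gas phase.

Where does the transition state lie? 29% of the stretch of the path in which the bonds change lies before the transition state.

How early or late is it by bond order? At the transition state the two forming bonds stand, on average, at 19% of their change in bond order; under 40% counts as early and over 60% as late, so it is early; the per cent of the stretch measures something else, the place on the way. The path runs in one stage.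

How long are C7-C8 and C1-C2, and what are their bond orders, at a point on the far side of the barrier? At 48% of the stretch of the path in which the bonds change, the electronic energy at B3LYP-D3(BJ)/def2-SVP in the gas phase is 5.5 kcal/mol above the complex of the two partners, with C7-C8 at 2.10 Å (bond order 0.51), C1-C2 at 2.40 Å (0.34).

And C7-C8 and C1-C2 near the close of the stretch? At 98% of that stretch the energy is -51.1 kcal/mol, with C7-C8 at 1.56 Å (bond order 0.97), C1-C2 at 1.63 Å (0.92).

From the point at 98% of that stretch the energy has 23.0 kcal/mol yet to fall to the minimum at the product end of the path. The step has a reaction energy that comes to -74.1 kcal/mol between the minima at the two ends of the path, in electronic energy at B3LYP-D3(BJ)/def2-SVP in the gas phase.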